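In `[CH:2]#[N+:4][O-:7].CC(=O)[C:8]1=[CH:9]CCCC1>>CC(=O)[C@@:8]12CCCC[C@@H:9]1[CH:2]=[N:4][O:7]2` two bonds have to be made, C2-C9 and O7-C8, and none has to be broken outright. The other bonds of the step change in order alone. C9-C8, the ring double bond, drops to a single bond, and C2-N4, a triple bond as drawn, drops to a double bond. N4-O7 is drawn as a single bond on both sides of the arrow.

One reactant, `[CH:2]#[N+:4][O-:7]`, is fulminic acid, a chain of three heavy atoms, C2, N4 and O7, with one hydrogen on C2, a formal positive charge on N4 and a formal negative charge on O7. The two ends of this chain, C2 and O7, are the atoms that take up new partners, and the middle atom N4 takes none. The other reactant, `CC(=O)[C:8]1=[CH:9]CCCC1`, is a six-membered carbocycle with an acetyl group on C8. C8 and C9 are its two alkene carbons, and C9 carries one hydrogen.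

Each end of the chain meets one alkene carbon: C2 goes to C9, the carbon with the hydrogen, and O7 goes to C8, the carbon with the acetyl group. C8 ends up with four heavy neighbours: O7, C9, the carbonyl carbon of the acetyl group and a methylene carbon of the ring. In the product `CC(=O)[C@@:8]12CCCC[C@@H:9]1[CH:2]=[N:4][O:7]2` N4 and O7 carry no formal charge, and a five-membered ring holding one nitrogen and one oxygen shares an edge with the six-membered ring. Both new bonds form in the same step, through one saddle point. There the reacting atoms form a ring of five atoms, and the carbonyl of the acetyl group is s-cis to the reacting double bond C9-C8. How high is that saddle point?

Energies are electronic, at B3LYP-D3(BJ)/def2-SVP; the barrier is counted from the complex of the two partners; each number in a solvent rests on single points at the gas-phase geometries and is set against the gas phase; 0.5 kcal/mol or less counts as about the same. For this step the calculation finds a barrier of 15.2 kcal/mol in the gas phase. The conductor-like model lowers the barrier by 0.4 kcal/mol in acetonitrile and lowers it by 0.2 kcal/mol in toluene: both count as about the same as in the gas phase. SMD lowers the barrier by 0.5 kcal/mol in acetonitrile and raises it by 0.1 kcal/mol in toluene: both count as about the same as in the gas phase. For each solvent the two continuum models, the conductor-like one and SMD, give barriers within 0.5 kcal/mol of each other. The charges are IAO charges. The labelled atoms are C2, N4 and O7 of the three-atom chain and the alkene carbons C8 and C9, where C2-C9 and O7-C8 form, C9-C8 drops to a single bond, C2-N4 drops to a double bond, and N4-O7 is drawn single on both sides. At the transition state the labelled atoms bear 0.24 e less charge, signs aside, than at the reactant end of the path. Of every 100 steps computed alike whose labelled atoms bear over 0.10 e less charge, signs aside, at the transition state, acetonitrile in the conductor-like model lowers the barrier in 30, leaves it about the same in 35 and raises it in 35: this step is one of the 35 with about the same barrier; in SMD acetonitrile leaves this step's barrier about the same.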